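`CC(C)[C:1]([CH:4]=[CH2:6])=[O:7].C1[CH:9]=[CH:2]1>>CC(C)[C:1]1=[CH:4][CH2:6][C@H:9]2C[C@H:2]2[O:7]1`

`C1CC1[C:1]([CH:4]=[CH2:6])=[O:7].C1[CH:9]=[CH:2]1>>C1CC1[C:1]1=[CH:4][CH2:6][C@H:9]2C[C@H:2]2[O:7]1`

Taken from left to right as drawn, the one reaction is a hetero-Diels-Alder reaction of a heterodiene with an alkene and so is the other.

The isopropyl member and the cyclopropyl member share their alkene, the three-membered carbon ring whose double bond joins C9 and C2. They also share the heterodiene chain of the other molecule on the left-hand side: O7 doubly bonded to C1, C1 singly bonded to C4, and C4 doubly bonded to C6. On the right-hand side of each reaction stands one molecule, in which O7, C1, C4, C6, C9 and C2 make up a six-membered ring, fused along C9-C2 to the three-membered ring. Two bonds are new there: C6-C9 and O7-C2. C4-C1 rises to a double bond. C6-C4 drops to a single bond, as do C1-O7 and C9-C2. The one changed group stands on C1: an isopropyl group in the isopropyl member, a cyclopropyl group in the cyclopropyl member. On the left-hand side C1 is the carbonyl carbon; on the right-hand side it is the ring carbon between O7 and C4. On either side, then, the group sits directly on an atom whose bonds change.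

Right-hand side less left-hand side, taken between the separate, relaxed molecules of the two sides: that is either member's reaction energy; what is compared throughout is the reaction energy at B3LYP-D3(BJ)/def2-SVP in the gas phase; reactants and products keep the structures optimised at B3LYP-D3(BJ)/def2-SVP, where their harmonic frequencies are computed as well; lower means more negative or less positive, and a lower member is named only where the two differ by more than 1.0 kcal/mol; in the zero-point-corrected energy each molecule's electronic energy is raised by the zero-point energy of its harmonic vibrations.

In electronic energy, -56.5 kcal/mol is computed as the reaction energy of the isopropyl member, -54.5 kcal/mol as that of the cyclopropyl member; the two differ by 2.0 kcal/mol, with the isopropyl member the lower.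

The isopropyl member has a reaction energy of -50.5 kcal/mol in the zero-point-corrected energy, the cyclopropyl member one of -48.6 kcal/mol; the isopropyl member's reaction energy is the lower of the two, by 1.9 kcal/mol.

The difference, the cyclopropyl member's reaction energy less the isopropyl member's, is what a formal exchange would cost or give: the cyclopropyl member's reaction forwards together with the isopropyl member's backwards.

As the kind of energy changes, the isopropyl member's reaction energy shifts by +6.0 kcal/mol, the cyclopropyl member's by +5.9 kcal/mol; with its sign, the difference is +2.0 kcal/mol before and +1.9 kcal/mol after the change, 0.1 kcal/mol apart.

The count for this class covers 112 pairs built from 141 reactions: a reaction energy shifts by 5.4 kcal/mol in the median, a difference by 0.2 kcal/mol (sizes only); eight in ten differences change by 0.4 kcal/mol at most; a lower member can be named in electronic energy in 76 pairs: in the zero-point-corrected energy the same member is lower in 67, the other in none, and the call is too close in 9; this pair is part of that count.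

For one more pair from the class, estimate the difference in the zero-point-corrected energy by the one in electronic energy; eight times out of ten the two lie within 0.4 kcal/mol; in 67 of the 76 ranked pairs the lower member stays the same; the 0.2 kcal/mol of a difference compares with 5.4 kcal/mol for a reaction energy on its own: at least double; the 0.4 kcal/mol reflects how the differences scatter, not how accurate the harmonic treatment is.

The rule, applied to this pair, misses by 0.1 kcal/mol, within the 0.4 kcal/mol allowed; the isopropyl member stays the lower member, in electronic energy and in the zero-point-corrected energy.

How often such an estimate holds was counted on some computed cases of the class; for further cases it may hold less often.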